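Let us begin with what the structures show as drawn. On the board we have `CCC=[N+]=[N-]`, the diazo partner of the ethyl member, and the alkyne `C#CC1CC1`; the hydrogen member swaps the first of these for `C=[N+]=[N-]`. The alkyne is the same in both. We write the whole reaction for the ethyl member as `CC[CH:5]=[N+:6]=[N-:4].C1CC1[C:2]#[CH:7]>>CC[C@@H:5]1[N:6]=[N:4][CH:7]=[C:2]1C1CC1`. The cyclopropyl ring sits on C2, the internal alkyne carbon, and C7 carries a hydrogen. At the other end, C5 carries the ethyl group in one member and a second hydrogen in the other. Two bonds form, C5-C2 and N4-C7, and they close a ring of five atoms. The one change we have made sits directly on an atom that gains a bond, and the new partner of that atom carries the cyclopropyl ring.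

What would one expect from these drawings alone? The forecaster reasoned that an alkyl group on the diazo carbon would push electron density into the dipole and make it more reactive toward the alkyne. It reasoned that the ethyl group and the cyclopropyl ring would be forced toward each other across the forming C5-C2 bond. The forecaster expected C5 to spend more distortion carrying a substituent than an unsubstituted methylene end would. The forecaster concluded that this cost would outweigh the electronic gain, and that the hydrogen member would have the lower barrier. It reasoned that the electronic gain would cancel part of the cost, and that this should narrow the gap between the members.

Here the level is ωB97M-V/def2-TZVP//B3LYP-D3(BJ)/def2-SVP in the gas phase, energies are told in electronic energy and a barrier is measured from the separated molecules, save where something else is named. On the ordering of the two barriers, the blind forecast that the hydrogen member would have the lower barrier does not hold: the barrier in electronic energy above the separated molecules at ωB97M-V/def2-TZVP//B3LYP-D3(BJ)/def2-SVP in the gas phase for the ethyl member, 15.2 kcal/mol, is lower than that for the hydrogen member, 18.2 kcal/mol. The blind forecast of 1.5 kcal/mol for the gap by which the hydrogen member would lie below the other, both barriers taken in electronic energy above the separated molecules at ωB97M-V/def2-TZVP//B3LYP-D3(BJ)/def2-SVP in the gas phase, came out 4.5 kcal/mol too large. Side by side, the barrier in electronic energy above the separated molecules at ωB97M-V/def2-TZVP//B3LYP-D3(BJ)/def2-SVP in the gas phase of the ethyl member lies 3.0 kcal/mol below that of the hydrogen member.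

We turn to the transition states and ask about C5-C2, the bond at the changed carbon, then about N4-C7. For what comes next, by bond order is meant the Wiberg bond order in the IAO basis, by charge the IAO charge, at B3LYP-D3(BJ)/def2-SVP. The two members are about the same in the C5-C2 distance, the N4-C7 distance, the charge on N4, the charge on C2 and the charge on C7, all at the transition state. On C5 itself, the charge on C5 at the transition state of the ethyl member, -0.13 e, is more positive than that at the transition state of the hydrogen member, -0.29 e. Along the path, the transition state is early in both members.

At the end of the step, the reaction energy in electronic energy between the separate, relaxed molecules of the two sides at ωB97M-V/def2-TZVP//B3LYP-D3(BJ)/def2-SVP in the gas phase for the ethyl member, -59.0 kcal/mol, is lower than that for the hydrogen member, -55.9 kcal/mol. Finally, back to the two barriers: the barrier in electronic energy above the separated molecules at B3LYP-D3(BJ)/def2-SVP in the gas phase for the hydrogen member, 15.1 kcal/mol, is higher than that for the ethyl member, 12.2 kcal/mol.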